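Which bonds have to be made and broken in `O=[S@:3](c1ccc(C(F)(F)F)cc1)[O:1][CH2:2][CH:7]=[CH2:8]>>O=[S@@:3](c1ccc(C(F)(F)F)cc1)([CH2:8][CH:7]=[CH2:2])=[O:1]`?

As drawn, from left to right, this step is a [2,3] rearrangement of an allyl sulfinate to an allyl sulfone.

The bond to make is C8-S3, and the bond to break is C2-O1. In the reactant, S3 carries three groups as drawn: an oxygen without a label, held by a double bond; O1, held by a single bond; and an aryl ring. That ring is a benzene ring bound to sulfur through one of its carbons, with a trifluoromethyl group para to S3. Beyond O1 stands the allyl chain. C2 is a methylene carbon bound to O1, C7 bears one hydrogen and is bound to C2, and C8 is the methylene end, joined to C7 by a double bond. In the same step, O1-S3 rises to a double bond, C7-C2 rises to a double bond, and C8-C7 drops to a single bond. The product is a sulfone: S3 bears O1 and the unlabelled oxygen, each doubly bonded, with the aryl ring and C8 as its other two groups, and C2 is now the methylene end of the chain. S3 is drawn with a defined configuration in the reactant; the plain structure of the product, with its two doubly bonded oxygens, shows none. At the saddle point the reacting atoms S3, O1, C2, C7 and C8 form a ring of five atoms.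

Barriers are heights above the reactant at its lowest located minimum; a solvent model enters by single points alone, on the geometries optimised in the gas phase; every barrier here is an electronic energy at B3LYP-D3(BJ)/def2-SVP. The barrier of this step is 32.2 kcal/mol in a conductor-like polarizable continuum model of acetonitrile, 32.6 kcal/mol in the SMD (solvation model based on density) continuum model of acetonitrile: a change of +0.4 kcal/mol. Looking at all 96 counted steps of this class, the barrier shifts by a median of +0.5 kcal/mol, in eight of ten steps by +0.3 kcal/mol to +0.9 kcal/mol; this step belongs to those counted and lies within that span. Should a further step of the class come up, add 0.5 kcal/mol to its barrier in the conductor-like model of acetonitrile to estimate the one in the SMD model of acetonitrile; the margin that goes with the estimate is 0.4 kcal/mol, the farthest that the span runs from its median; the margin speaks of the shift alone and leaves open whether either model is right; with 0.4 kcal/mol of margin on 0.5 kcal/mol, eight cases of ten share the sign of the shift, while its size runs from +0.3 kcal/mol to +0.9 kcal/mol. Taking this step as the case, 32.2 kcal/mol plus 0.5 kcal/mol is 32.7 kcal/mol; in the SMD model of acetonitrile the calculation finds 32.6 kcal/mol, and that leaves 0.1 kcal/mol, inside the margin; the barrier in the conductor-like model of acetonitrile, left as it is, lies 0.4 kcal/mol from the value computed in the SMD model of acetonitrile.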